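The forecaster could see the structures of the step, the bonds that change, the level and the medium. It could not see a single energy, length or bond order from the calculation. The step in front of it is this: `[CH2:6]=[CH:1][CH:2]=[CH2:3].C[C:7](C)=[CH:4]C=O>>C[C:7]1(C)[CH2:6][CH:1]=[CH:2][CH2:3][C@H:4]1C=O`.

The step drawn here, read from left to right, is a Diels-Alder reaction.

Partner A is `[CH2:6]=[CH:1][CH:2]=[CH2:3]`, which bears C1, C2, C3 and C6, and partner B is `C[C:7](C)=[CH:4]C=O`, which bears C4 and C7.

What does the drawing settle by itself? C6 and C3 are the two ends of the four-carbon chain, and C1 and C2 are its inner carbons. C4 carries the formyl group and C7 carries two methyl groups. C6-C7 forms and C3-C4 forms, and the product is a six-membered ring. C6-C1 and C2-C3 drop to single bonds, C1-C2 rises to a double bond, and C7-C4 drops to a single bond. The transition state in question is endo, with the carbonyl of the formyl group s-cis to the reacting C7-C4 double bond.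

Which new bond should be the shorter at the transition state? The forecaster reasoned that the aldehyde group on C4 would pull electron density out of the alkene. It mistook C4 for the electrophilic end of the alkene, which in this enal is the β carbon C7, and so it expected C3 to attack C4 relatively readily and expected C3-C4 to be the more advanced new bond. The forecaster thought that the two methyl groups on C7 would impede the approach of C6. It also argued that a tertiary center at C7 could tolerate a loosely bound partner. It expected C3-C4 to be short and C6-C7 to stay clearly longer, and it guessed a definite length for each.

Where on the path should the transition state sit? The forecaster concluded that it would be early. It pictured both forming bonds as long and the ring as far from closed.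

How high should the barrier be? The forecaster reasoned that the methyl groups on C7 would add repulsion with partner A. It also reasoned that they would weaken the electron deficiency of partner B by donating into the double bond. It thought that the endo orientation would give some compensation through the carbonyl and that the penalty would remain. From these effects it guessed a figure for the barrier.

Now the geometry of the optimised saddle point, taking the bond at C4 to begin with. The structure has a C3-C4 distance of 2.42 Å at the transition state. The forecast of 2.12 Å for C3-C4 is 0.30 Å shorter than the calculated value.

The bond at C7 comes next, and here the structure has a C6-C7 distance of 2.11 Å. The forecast of 2.55 Å for C6-C7 is 0.44 Å longer than the calculated value.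

C3-C4 at the transition state, 2.42 Å, is longer than C6-C7, 2.11 Å. The ring in the product carries a C6-C7 distance of 1.55 Å at the product end of the path and a C3-C4 distance of 1.54 Å.

How far have the bonds come? The bond orders are of Wiberg's kind, in the IAO basis and the charges are IAO charges, at B3LYP-D3(BJ)/def2-SVP. The two new bonds appear as C6-C7 with a bond order of 0.43 at the transition state and C3-C4 with a bond order of 0.28. The chain of partner A has C1-C2 with a bond order of 1.38, C6-C1 with a bond order of 1.45 and C2-C3 with a bond order of 1.53. Partner B has C7-C4 with a bond order of 1.37. C6-C7 has made 44% of its change in bond order, and C3-C4 has made 28% of its change in bond order. C6-C7 is further along than C3-C4 at the transition state. The two forming bonds have made 36% of their change in bond order on average at the transition state. The blind forecast that the transition state would be early holds: the transition state is early.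

That leaves the energy of the step. Here the level is ωB97M-V/def2-TZVP//B3LYP-D3(BJ)/def2-SVP in the gas phase, energies are told in electronic energy and a barrier is measured from the separated molecules, save where something else is named. Across the whole step the calculation has a -42.6 kcal/mol reaction energy at ωB97M-V/def2-TZVP//B3LYP-D3(BJ)/def2-SVP in the gas phase, in electronic energy, between the separate, relaxed molecules of the two sides.

What do the frontier orbitals of the separate partners look like? Partner A has the HOMO of partner A at -6.5 eV at B3LYP-D3(BJ)/def2-SVP and the LUMO of partner A at -1.0 eV at B3LYP-D3(BJ)/def2-SVP. Partner B has the HOMO of partner B at -6.8 eV at B3LYP-D3(BJ)/def2-SVP and the LUMO of partner B at -1.7 eV at B3LYP-D3(BJ)/def2-SVP. The gap from the HOMO of partner A to the LUMO of partner B at B3LYP-D3(BJ)/def2-SVP, 4.8 eV, is smaller than the gap from the HOMO of partner B to the LUMO of partner A at B3LYP-D3(BJ)/def2-SVP, 5.8 eV.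

What does it cost to bring the partners into the shape of the saddle point? Partner A carries an electronic distortion energy of partner A of 20.3 kcal/mol at B3LYP-D3(BJ)/def2-SVP in the gas phase. Partner B carries an electronic distortion energy of partner B of 14.2 kcal/mol at B3LYP-D3(BJ)/def2-SVP in the gas phase. Set against these stands an electronic interaction energy of -18.7 kcal/mol between the two distorted partners at the transition state at B3LYP-D3(BJ)/def2-SVP in the gas phase. The 20.3 kcal/mol of electronic energy to distort partner A, the 14.2 kcal/mol of electronic energy to distort partner B and the electronic interaction energy of -18.7 kcal/mol between them add up to the barrier of 15.8 kcal/mol in electronic energy above the separated molecules at B3LYP-D3(BJ)/def2-SVP in the gas phase.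

The climb itself comes out as a barrier of 21.4 kcal/mol at ωB97M-V/def2-TZVP//B3LYP-D3(BJ)/def2-SVP in the gas phase, in electronic energy, above the separated molecules. The blind forecast of 23.0 kcal/mol for the barrier in electronic energy above the separated molecules at ωB97M-V/def2-TZVP//B3LYP-D3(BJ)/def2-SVP in the gas phase lies 1.6 kcal/mol over the calculated value and counts as a hit.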